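`CC(C)S(=O)(=O)[N:6]=[S@:8](C)[CH2:2][CH3:3]`

On sulfur S8 of `CC(C)S(=O)(=O)[N:6]=[S@:8](C)[CH2:2][CH3:3]` sit three groups: a methyl group, an ethyl group bonded through its methylene carbon C2, and the nitrogen N6, drawn with a double bond to S8. N6 carries an isopropylsulfonyl group, whose sulfur bears two oxygens. Next to C2 stands the methyl carbon C3, and one of its hydrogens is named H3. The reaction as drawn is `CC(C)S(=O)(=O)[N:6]=[S@:8](C)[CH2:2][CH3:3]>>[CH2:3]=[CH2:2].CC(C)S(=O)(=O)[NH:6][S:8]C`. As drawn, from left to right, this step is a syn elimination of a sulfilimine over five centres, the nitrogen taking the beta hydrogen, giving an alkene and a sulfenamide. H3 is the beta hydrogen: the H3-C3 bond breaks and the H3-N6 bond forms. The C2-S8 bond breaks, and the ethyl group is lost from sulfur. C3-C2 rises to a double bond, and the two carbons leave as ethene, `C=C`, each a methylene end. The other product, `C[S:8][NH:6]S(=O)(=O)C(C)C`, has a new N-H bond at N6, and a single bond is drawn between N6 and S8. S8 now bears the methyl group and N6. Electronic energies in the gas phase, barriers from the reactant at its lowest located minimum; both levels on geometries from B3LYP-D3(BJ)/def2-SVP. +0.7 kcal/mol: by so much this step's barrier moves from B3LYP/def2-SVP, 24.5 kcal/mol, to B3LYP-D3(BJ)/def2-SVP, 25.2 kcal/mol. In its class 95 steps are computed alike, median move 0.0 kcal/mol; eight of ten moves range from -0.8 kcal/mol to +0.8 kcal/mol: this step lies inside that span. In the median the class hardly moves, by 0.0 kcal/mol: what matters is the allowance; the B3LYP-D3(BJ)/def2-SVP barrier of a next step computed alike is estimated from its B3LYP/def2-SVP barrier by adding the class's median, and 0.8 kcal/mol is the allowance: in the class itself that held for eight of ten or more of the steps. The bare distance between this step's two barriers is 0.7 kcal/mol; the sum comes to 24.5 kcal/mol with the median, 0.7 kcal/mol away: within the allowance. The 95 steps counted include this step. B3LYP-D3(BJ)/def2-SVP puts this step's barrier too low: on the same geometries ωB97M-V/def2-TZVP gives 34.3 kcal/mol.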